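`CO/[CH:2]=[CH:4]\C.FC(F)(F)[C:1](=[O:3])[O:5][OH:9]>>CO[C@@H:2]1[C@H:4](C)[O:9]1.FC(F)(F)[C:1]([OH:3])=[O:5]`

`C/[CH:4]=[CH:2]\CO.FC(F)(F)[C:1](=[O:3])[O:5][OH:9]>>C[C@@H:4]1[C@H:2](CO)[O:9]1.FC(F)(F)[C:1]([OH:3])=[O:5]`

The two reactions drawn here belong to one class: read from left to right, each is an epoxidation of an alkene by a peracid (the Prilezhaev reaction).

The two structures differ at one position, the group on C2: the methoxy member carries a methoxy group there, bound through its oxygen, and the hydroxymethyl member carries a hydroxymethyl group, bound through its methylene carbon. All else is common to both. The alkene has C2 doubly bonded to C4, and C4 bears a methyl group. The oxidant is trifluoroperacetic acid, in which C1 bears a trifluoromethyl group, the carbonyl oxygen O3 and the peroxide oxygen O5; O5 is joined to O9, and O9 carries H9. In both reactions C4-O9 and C2-O9 form, and O9 comes to bridge the two alkene carbons. O9-O5 breaks, O9-H9 breaks, and H9-O3 forms. C4-C2 drops to a single bond, C1-O3 drops to a single bond, and O5-C1 rises to a double bond. The varied group sits directly on C2, an atom that gains a bond. The products are trifluoroacetic acid, common to both reactions, and an epoxide, a three-membered ring of two carbons and one oxygen, whose ring carbons bear the methyl group and the varied group.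

One set of geometries, from B3LYP-D3(BJ)/def2-SVP, serves both levels; either member's barrier starts from the separated molecules; no lower barrier is named where the two lie within 1.0 kcal/mol; the numbers compared are electronic energies in the gas phase. The barriers at M06-2X/def2-TZVP are 13.9 kcal/mol for the methoxy member and 17.1 kcal/mol for the hydroxymethyl member: the two lie 3.2 kcal/mol apart, and the methoxy member has the lower barrier. At ωB97M-V/def2-TZVP one finds a barrier of 10.7 kcal/mol for the methoxy member and of 13.6 kcal/mol for the hydroxymethyl member; the methoxy member's is the lower by 2.9 kcal/mol. From M06-2X/def2-TZVP to ωB97M-V/def2-TZVP the methoxy member's barrier moves by -3.2 kcal/mol and the hydroxymethyl member's by -3.5 kcal/mol; taken as the hydroxymethyl member's barrier less the methoxy member's, the gap is +3.2 kcal/mol at M06-2X/def2-TZVP and +2.9 kcal/mol at ωB97M-V/def2-TZVP, a move of 0.3 kcal/mol. Among 570 counted pairs that 412 reactions of the class form, the median size of a barrier's move is 4.1 kcal/mol, that of a gap's move 0.2 kcal/mol; 0.5 kcal/mol or less holds for eight of ten gaps; among the 443 pairs with a called gap at M06-2X/def2-TZVP the order is the same at ωB97M-V/def2-TZVP for 422, the other way round for none and too close to call for 21; this pair is among those counted. As for a further pair of this class, the estimate of the gap at ωB97M-V/def2-TZVP is the gap at M06-2X/def2-TZVP, to within 0.5 kcal/mol in eight cases of ten; the barriers themselves move at least twice as far: 4.1 kcal/mol in the median against 0.2 kcal/mol; these numbers are on the change of level alone, not on how true either level is. Here the gap moves by 0.3 kcal/mol and so lies within the 0.5 kcal/mol that eight of ten keep; and the order stands: the lower barrier is the methoxy member's at M06-2X/def2-TZVP and at ωB97M-V/def2-TZVP.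

How often such an estimate holds was counted on some computed cases of the class; for further cases it may hold less often.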